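In `C[C:4]([O:7][CH2:5][C:2](c1cccnc1)=[CH2:9])=[S:3]>>C[C:4](=[O:7])[S:3][CH2:9][C:2](c1cccnc1)=[CH2:5]`, two bonds are at stake: S3-C9 forms and O7-C5 breaks. The rest of the skeleton has to answer to that exchange. C4 carries a methyl group and stands between O7 and S3; C5 is the methylene joined to O7; C2 bears the pyridine ring and is double-bonded to C9. Read along the chain, S3, C4, O7, C5, C2 and C9 make a line of six atoms whose two ends, S3 and C9, have to meet. In the drawn product, C4-O7 rises to a double bond and S3-C4 drops to a single bond, while C5-C2 rises to a double bond and C2-C9 drops to a single bond. The step drawn here, read from left to right, is a concerted [3,3] rearrangement of an O-allylic thiono compound to the S-allylic thiolo compound. In the optimised transition state these six reacting atoms form a ring, and its shape is a chair.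

How high does that saddle point lie? From which minimum is the height counted? How does the figure move when the same structures are evaluated at other levels?

Any figure needs a convention: unless something else is named, an energy here is an electronic energy at ωB97M-V/def2-TZVP on geometries from B3LYP-D3(BJ)/def2-SVP in the gas phase, and a barrier is counted from the reactant at its lowest located minimum. The calculation gives the step a 32.5 kcal/mol barrier at ωB97M-V/def2-TZVP//B3LYP-D3(BJ)/def2-SVP in the gas phase, in electronic energy, above the reactant at its lowest located minimum. The path also has its own reactant end, a minimum that can serve as a starting point of its own. Taken from there, the step shows a 32.5 kcal/mol barrier at ωB97M-V/def2-TZVP//B3LYP-D3(BJ)/def2-SVP in the gas phase, in electronic energy, above the minimum at the reactant end of the path.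

Now the level of theory, with the structures left as they stand. In this case, one set of structures, the saddle point and the minima on both sides as optimised at B3LYP-D3(BJ)/def2-SVP, gives a barrier in electronic energy above the reactant at its lowest located minimum in the gas phase of 28.9 kcal/mol at B3LYP-D3(BJ)/def2-SVP, 30.0 kcal/mol at B3LYP/6-31G(d), 26.7 kcal/mol at B3LYP-D3(BJ)/def2-TZVP, 34.5 kcal/mol at M06-2X/6-31G(d) and 32.5 kcal/mol at ωB97M-V/def2-TZVP. The shifts take the level of the geometries as their reference. To begin with, from B3LYP-D3(BJ)/def2-SVP to B3LYP/6-31G(d)//B3LYP-D3(BJ)/def2-SVP the barrier, counted from the reactant at its lowest located minimum, rises by 1.1 kcal/mol; both barriers are in electronic energy in the gas phase. Next, from B3LYP-D3(BJ)/def2-SVP to B3LYP-D3(BJ)/def2-TZVP//B3LYP-D3(BJ)/def2-SVP the barrier, counted from the reactant at its lowest located minimum, falls by 2.2 kcal/mol; both barriers are in electronic energy in the gas phase. Then, from B3LYP-D3(BJ)/def2-SVP to M06-2X/6-31G(d)//B3LYP-D3(BJ)/def2-SVP the barrier, counted from the reactant at its lowest located minimum, rises by 5.6 kcal/mol; both barriers are in electronic energy in the gas phase.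

What remains is where the step leads: the product `C=C(CSC(C)=O)c1cccnc1`. The step has a -11.6 kcal/mol reaction energy at B3LYP-D3(BJ)/def2-SVP in the gas phase, in electronic energy, between the minima at the two ends of the path. It also has a -13.6 kcal/mol reaction energy at ωB97M-V/def2-TZVP//B3LYP-D3(BJ)/def2-SVP in the gas phase, in electronic energy, between the minima at the two ends of the path.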